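How far must the ring bond that breaks here stretch before the molecule passes over its barrier? The step as drawn is `C[C:5]1(C)[C:7](=O)[CH:2]=[C:6]1Oc1ccccc1>>C[C:5](C)=[C:6](Oc1ccccc1)[CH:2]=[C:7]=O`.

The step drawn here, read from left to right, is an electrocyclic ring opening of a cyclobutenone to a vinylketene.

The ring of the reactant is four-membered, and all of its members are carbon. C5 carries two methyl groups, C7 is the carbonyl carbon, C2 carries a hydrogen, and C6 carries the phenoxy group through its oxygen. C2 and C6 share the ring double bond. On the right of the arrow, C7 stands doubly bonded to C2 and to its oxygen, while C5, with both methyl groups in place, is doubly bonded to C6, which keeps the phenoxy group. Reading across, C7-C5 breaks, C7-C2 rises to a double bond, C6-C5 rises to a double bond, and C2-C6 drops to a single bond. No atoms that stand apart in the reactant become bonded in the product.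

The drawing leaves the route between these two structures open. The charges are IAO charges and the bond orders are of Wiberg's kind, in the IAO basis, at B3LYP-D3(BJ)/def2-SVP. What happens to the breaking bond on the way up? The path starts from C7-C5 at 1.58 Å at the reactant end of the path and reaches C7-C5 at 2.14 Å at the transition state. The same structure carries a bond order of 0.38 for C7-C5, and C7-C5 has covered 60% of the way to its product bond order.

What of the other ring bonds at this point? The transition state has a bond order of 1.38 for C7-C2, a bond order of 1.27 for C6-C5 and a bond order of 1.28 for C2-C6.

Does charge gather on either end of the bond as it parts? The path opens with C7 with a charge of 0.37 e at the reactant end of the path, beside C5 with a charge of -0.01 e. The transition state holds C7 with a charge of 0.39 e at the transition state, beside C5 with a charge of -0.06 e.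

Where does this structure lie between the two ends, and does the molecule pause anywhere along the way? In the calculation, the transition state is central, and the path has a single stage.

How high is the climb, and where does the step end? For the energies, what follows is electronic energy at ωB97M-V/def2-TZVP on geometries from B3LYP-D3(BJ)/def2-SVP in the gas phase wherever nothing else is named, with each barrier counted from the reactant at its lowest located minimum. The climb comes out as a barrier of 29.7 kcal/mol above the reactant at its lowest located minimum, in electronic energy at ωB97M-V/def2-TZVP//B3LYP-D3(BJ)/def2-SVP in the gas phase. The step closes with a reaction energy of 3.6 kcal/mol between the reactant and the product, each at its lowest located minimum, in electronic energy at ωB97M-V/def2-TZVP//B3LYP-D3(BJ)/def2-SVP in the gas phase.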